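`CC[C:5]#[N+:6][N-:9]C.C=[C:4]=[CH2:7]`

Let us start at the board with the bonds that have to be made: C5-C7 forms and N9-C4 forms. Nothing on the drawing breaks outright. The two partners are `CC[C:5]#[N+:6][N-:9]C` and `C=[C:4]=[CH2:7]`, and what we are after is `C=[C:4]1[N:9](C)[N:6]=[C:5](CC)[CH2:7]1`. In the first partner C5 carries the ethyl group and N9 carries the methyl group, with N6 between them. In the second partner C4 is the middle carbon and C7 one of its methylene ends. As these two bonds form, C5-N6 drops to a double bond and C7-C4 drops to a single bond. The other methylene end stays doubly bonded to C4 and ends up outside the new ring of the product. At the saddle point the reacting atoms form a ring of five atoms: C5, N6, N9, C4 and C7.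

Now the bookkeeping, which we need as soon as we talk about energies. The saddle point and the minima on both sides of it were optimised at B3LYP-D3(BJ)/def2-SVP, and every other level we write down is a single point on those structures. For the conventions, barriers are counted from the complex of the two partners; unless something else is named they are given in electronic energy, in the gas phase, at B3LYP-D3(BJ)/def2-SVP.

How high is the climb at the geometry's own level? For this we write a barrier in electronic energy above the complex of the two partners at B3LYP-D3(BJ)/def2-SVP in the gas phase that comes to 9.7 kcal/mol. What comes out with the dispersion term left off? Here we have a barrier in electronic energy above the complex of the two partners at B3LYP/def2-SVP//B3LYP-D3(BJ)/def2-SVP in the gas phase that comes to 11.9 kcal/mol. And with the other basis set? That single point yields a barrier in electronic energy above the complex of the two partners at B3LYP-D3(BJ)/def2-TZVP//B3LYP-D3(BJ)/def2-SVP in the gas phase that comes to 10.9 kcal/mol. Next on the board is a barrier in electronic energy above the complex of the two partners at PBE0-D3(BJ)/def2-SVP//B3LYP-D3(BJ)/def2-SVP in the gas phase that comes to 8.9 kcal/mol. The remaining entry is a barrier in electronic energy above the complex of the two partners at ωB97X-D/6-311+G(d,p)//B3LYP-D3(BJ)/def2-SVP in the gas phase that comes to 12.5 kcal/mol.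

Then the shifts against the geometry's own level, in the same order. For the dispersion term, at B3LYP-D3(BJ)/def2-SVP, in electronic energy, the D3(BJ) dispersion term lowers the barrier, counted from the complex of the two partners, by 2.3 kcal/mol. In electronic energy in the gas phase, the change from B3LYP-D3(BJ)/def2-SVP to B3LYP-D3(BJ)/def2-TZVP//B3LYP-D3(BJ)/def2-SVP raises the barrier, counted from the complex of the two partners, by 1.2 kcal/mol. In electronic energy in the gas phase, the change from B3LYP-D3(BJ)/def2-SVP to PBE0-D3(BJ)/def2-SVP//B3LYP-D3(BJ)/def2-SVP moves the barrier, counted from the complex of the two partners, by 0.7 kcal/mol, which counts as about the same. In electronic energy in the gas phase, the change from B3LYP-D3(BJ)/def2-SVP to ωB97X-D/6-311+G(d,p)//B3LYP-D3(BJ)/def2-SVP raises the barrier, counted from the complex of the two partners, by 2.8 kcal/mol.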